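Look at the two reactants as they are drawn before you think about any energy. The propyl member is `CCC[N:4]1[CH2:9][C@H]1C` and the ethyl member is `CC[N:4]1[CH2:9][C@H]1C`. Each is a three-membered ring made of N4, C9 and a carbon that carries a methyl group. What happens in the step? H9 leaves C9 and goes to the neighbouring N4: the bond C9-H9 breaks and the bond N4-H9 forms, as you can follow in `CCC[N:4]1[C@H](C)[CH2:9]1>>CCC[NH+:4]1[C@H](C)[CH-:9]1`. The product is drawn with a positive formal charge on N4 and a negative one on C9. The three reacting atoms form a ring of three at the transition state.

Where does the change sit? The varied group is the chain on N4, an atom that takes up a bond. Yet the first two carbons of that chain are alike in the two members. The propyl chain simply has one further carbon at its outer end.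

What would you expect from that alone? The forecaster reasoned that the added carbon sits too remote from N4 and C9 to alter how the chain feeds electron density to nitrogen. It reasoned that N4 should therefore accept H9 equally well in either case. The end of the propyl chain was expected to rotate out of the way of the migrating hydrogen. The forecaster thought that the chain might offer a weak through-space contact with C9 or H9, and it guessed that this could shave a trivial amount off the propyl barrier. It expected the two barriers to be essentially equal.

Now you need energies, and a convention for them: energies are given in electronic energy at ωB97M-V/def2-TZVP//B3LYP-D3(BJ)/def2-SVP in the gas phase, unless something else is named, and a barrier is counted from the minimum at the reactant end of the path. At this level of theory, the barrier of the ethyl member and that of the propyl member lie 0.1 kcal/mol apart, which counts as about the same. On the ranking of the pair, the forecast that the two barriers would come out about the same holds: the barrier for the propyl member, 66.3 kcal/mol, and that for the ethyl member, 66.4 kcal/mol, are about the same. On the size of the separation, the forecast of 0.2 kcal/mol for the gap between the two barriers came out 0.1 kcal/mol too large, which counts as a hit.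

Next, look at each transition state. A word on terms: by bond order is meant the Wiberg bond order in the IAO basis, by charge the IAO charge, at B3LYP-D3(BJ)/def2-SVP. The change stands on N4. N4-H9 is the bond to ask about at the start. How far has it come? In the calculation, N4-H9 has covered 60% of the way to its product bond order at the transition state of the propyl member, and N4-H9 has covered 60% of the way to its product bond order at the transition state of the ethyl member. Then the bond at carbon: C9-H9 has covered 63% of the way to its product bond order at the transition state of the propyl member, and C9-H9 has covered 63% of the way to its product bond order at the transition state of the ethyl member. Setting the pair side by side, the calculation finds that the two members are about the same in the share of its change in bond order that N4-H9 has made, the share of its change in bond order that C9-H9 has made, the charge on C9, the charge on H9 and the charge on N4, all at the transition state. As for its place on the path, the transition state is late in both members. Where does the step end? At this level, the reaction energy in electronic energy between the minima at the two ends of the path at ωB97M-V/def2-TZVP//B3LYP-D3(BJ)/def2-SVP in the gas phase for the propyl member, 49.7 kcal/mol, and that for the ethyl member, 49.8 kcal/mol, are about the same.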